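`C[N:6]=[N+:9]=[N-:3].C[C:7]([N+](=O)[O-])=[CH2:8]>>C[N:6]1[N:9]=[N:3][C@:7](C)([N+](=O)[O-])[CH2:8]1`

`Clc1ccccc1[N:6]=[N+:9]=[N-:3].C[C:7]([N+](=O)[O-])=[CH2:8]>>C[C@:7]1([N+](=O)[O-])[N:3]=[N:9][N:6](c2ccccc2Cl)[CH2:8]1`

The pair shown is made of two reactions of a single class: from left to right as drawn, a 1,3-dipolar cycloaddition of an azide to an alkene each time.

One group separates the two structures: the substituent on N6 of the azide is a methyl group in the methyl member and a 2-chlorophenyl group in the 2-chlorophenyl member. On the left-hand side of each reaction stand two separate molecules: the azide, with its chain of three nitrogen atoms N6, N9 and N3, and the alkene, whose C7 carries a nitro group and a methyl group and whose C8 is the methylene end of the carbon-carbon double bond. On the right-hand side of each stands one molecule, with a five-membered ring of N6, N9, N3, C7 and C8. In both members the right-hand side has two bonds that the left-hand side lacks, N6-C8 and N3-C7, and these close the ring. C8-C7 drops to a single bond, and so does N6-N9. The formal charges on N9 and N3 are gone on the right-hand side. No connection between two atoms is lost. The changed group is bonded directly to N6 on both sides, an atom whose bonds change: on the left-hand side N6 is the end of the azide chain, and on the right-hand side it is a ring atom bonded to N9 and C8. In the 2-chlorophenyl group, the chlorine stands on the ring carbon adjacent to the one bonded to N6.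

The same structures, optimised at B3LYP-D3(BJ)/def2-SVP, are used for both kinds of energy, and the harmonic frequencies come from that level; which member has the lower, that is the more negative, reaction energy is said only for differences above 1.0 kcal/mol; both reaction energies are defined alike: the difference between the separate, relaxed molecules of the two sides, with the left-hand side subtracted; the level B3LYP-D3(BJ)/def2-SVP and the gas phase are common to the four reaction energies; in the free energies the temperature is 298.15 K and each molecule is an ideal gas at 1 atm; where two molecules become one, the free motion of two is traded for vibration in one, and the entropy so lost puts the reaction energy in free energy above the electronic one.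

For the reaction energy in electronic energy the calculation returns -28.2 kcal/mol for the methyl member and -26.9 kcal/mol for the 2-chlorophenyl member: a difference of 1.3 kcal/mol, and the methyl member lies lower.

The reaction energies in free energy are -11.2 kcal/mol (the methyl member) and -9.4 kcal/mol (the 2-chlorophenyl member); the difference comes to 1.8 kcal/mol, and the lower value belongs to the methyl member.

The difference, the 2-chlorophenyl member's reaction energy less the methyl member's, is itself a reaction energy: that of a formal exchange, the 2-chlorophenyl member's reaction run forwards and the methyl member's run backwards.

The methyl member's reaction energy shifts by +17.0 kcal/mol between electronic energy and free energy; the 2-chlorophenyl member's shifts by +17.5 kcal/mol; the difference reads +1.3 kcal/mol in electronic energy and +1.8 kcal/mol in free energy and so changes by 0.5 kcal/mol.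

In this class, where 490 pairs of 505 reactions are counted, 0.4 kcal/mol is the median size of a difference's change, 17.6 kcal/mol that of a reaction energy's shift; in eight pairs out of ten the change is 0.7 kcal/mol or less; for the 350 pairs that can be ranked in electronic energy, the ranking in free energy is the same in 320, reversed in 1 and too close to call in 29; that count includes this pair.

Given a further pair from this class, the difference in free energy can be put equal to the one in electronic energy, a rule that is off by 0.7 kcal/mol or less eight times out of ten; the lower member stays the lower in 320 of 350 pairs that can be ranked; the 0.4 kcal/mol of a difference compares with 17.6 kcal/mol for a reaction energy on its own: at least double; the accuracy of the harmonic treatment is not what these counts test.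

This pair: a change of 0.5 kcal/mol in the difference, within the 0.7 kcal/mol that covers eight pairs in ten; the ranking is the same both times: the methyl member lies lower in electronic energy and in free energy.

How often such an estimate holds was counted on some computed cases of the class; for further cases it may hold less often.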